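Two new bonds have to be made when `C[N+:6](=[CH2:2])[N-:1]C(=O)C(F)(F)F` meets `C[C:7]#[C:4]CO`: one from the methylene carbon C2 and one from the anionic nitrogen N1, each to a carbon of the triple bond. No bond has to break outright: C2-N6 drops to a single bond, and C4-C7, drawn triple in the reactant, is drawn double in either product. In the molecule with the two nitrogens, N6 carries a methyl group and the formal positive charge, and N1 carries the trifluoroacetyl group and the formal negative charge. In the other molecule, C7 carries a methyl group and C4 a hydroxymethyl group. The two carbons of the triple bond are thus different, and they can be matched to C2 and N1 in two ways.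

Path 2 is drawn as `C[N+:6](=[CH2:2])[N-:1]C(=O)C(F)(F)F.C[C:7]#[C:4]CO>>C[N:6]1[CH2:2][C:4](CO)=[C:7](C)[N:1]1C(=O)C(F)(F)F`. Here C2-C4 and N1-C7 are the new bonds, and the ring carbon bearing the hydroxymethyl group is bonded to C2; the product is `CC1=C(CO)CN(C)N1C(=O)C(F)(F)F`. Path 1 is drawn as `C[N+:6](=[CH2:2])[N-:1]C(=O)C(F)(F)F.C[C:7]#[C:4]CO>>C[N:6]1[CH2:2][C:7](C)=[C:4](CO)[N:1]1C(=O)C(F)(F)F`. Here C2-C7 and N1-C4 are the new bonds, and the ring carbon bearing the hydroxymethyl group is bonded to N1; the product is `CC1=C(CO)N(C(=O)C(F)(F)F)N(C)C1`. Both products hold a five-membered ring with two neighbouring nitrogen atoms and one carbon-carbon double bond.

For all talk of bonds and charges in what comes, the bond orders are of Wiberg's kind, in the IAO basis and the charges are IAO charges, at B3LYP-D3(BJ)/def2-SVP. Several questions are open. How far have the new bonds come at each transition state? Which pairing of atoms comes with the lower barrier, and by how much? Do the transition states differ in their bond progress, or in the charges on the carbons of the triple bond? And do the two rings differ in reaction energy?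

The two transition states can now be taken in turn. The transition state is early in both paths. Which of the two new bonds has come further on path 2? For the pairing of C2 with C4 and N1 with C7, at the transition state of path 2, N1-C7 is less advanced than C2-C4. And on path 1, where C2 meets C7? Here, at the transition state of path 1, N1-C4 is less advanced than C2-C7.

How high are the two barriers? Both paths start from the two molecules drawn above. One convention serves the energies below: the setting, unless another is named: electronic energy, ωB97M-V/def2-TZVP//B3LYP-D3(BJ)/def2-SVP, the gas phase, with a barrier measured from the separated molecules. From path 1 to path 2 the barrier in electronic energy above the separated molecules at ωB97M-V/def2-TZVP//B3LYP-D3(BJ)/def2-SVP in the gas phase goes up by 2.4 kcal/mol, from 7.5 kcal/mol to 9.9 kcal/mol. Path 1 is favoured over path 2, of the paths computed.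

What sets the two saddle points apart? The measures of bond progress and of charge at the two ends of the nitrogen-bearing molecule come next: the two paths are about the same in the mean share of their change in bond order that the two forming bonds have made, the charge on C2, the charge on N1 and the synchronicity, all at the transition state. The carbons of the triple bond remain to be read. Path 2 has C4 with a charge of -0.12 e at the transition state of path 2 and C7 with a charge of 0.02 e. Path 1 has C7 with a charge of -0.06 e at the transition state of path 1 and C4 with a charge of 0.00 e.

And the two rings, once closed? For the products, the reaction energy in electronic energy between the separate, relaxed molecules of the two sides at ωB97M-V/def2-TZVP//B3LYP-D3(BJ)/def2-SVP in the gas phase on path 1, -62.4 kcal/mol, is lower than that on path 2, -59.9 kcal/mol. A final pair of barriers remains: the barrier in electronic energy above the separated molecules at B3LYP-D3(BJ)/def2-SVP in the gas phase on path 2, 3.5 kcal/mol, is higher than that on path 1, -0.3 kcal/mol.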